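`O=C1C[C@@H](C([NH:4]c2ccc(Cl)cc2)=O)[CH2:5][N:9]([CH2:7]1)[C:6](=[O:3])[c:1]1cc(cc[cH:8]1)-c1[o:2]ccc1`

Look first at what flanks the amide bond. C6 carries the carbonyl oxygen O3 and the aryl ring through C1, and N9 sits in a piperidinone ring between the methylenes C7 and C5. C7 stands next to the ring ketone, and C5 stands next to the ring carbon that bears the anilide, whose nitrogen holds H4 and whose phenyl ring ends in chlorine. Here is the whole molecule: `O=C1C[C@@H](C([NH:4]c2ccc(Cl)cc2)=O)[CH2:5][N:9]([CH2:7]1)[C:6](=[O:3])[c:1]1cc(cc[cH:8]1)-c1[o:2]ccc1`. The moving part is the bond C6-N9. The motion is a rotation about the bond from carbon to nitrogen of a tertiary amide. On the aryl ring a furan sits meta to C1, with its oxygen labelled O2. Behind both energies and geometries stands OrbMol v2, which is a neural network potential.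

A forecast came first, made from the drawing, the kind of step and a note on the starting form, with no number in hand. The forecaster read the compound as a benzamide of a ring amine and placed the barrier in the loss of overlap between the nitrogen lone pair and the carbonyl. Several features seemed to lower that barrier against a simple dialkyl amide: the aryl ring on C6 competed for the carbonyl and sat twisted out of plane, costing some ground-state resonance and adding strain that the saddle point relieved, the ketone beside C7 pulled electron density from N9 through the short chain, and in the gas phase nothing stabilised the polar planar form. The estimate therefore went to the low end for tertiary amides. At the transition state the forecaster pictured N9 going pyramidal and the axis stretching toward an ordinary single bond, with the ketone changing this little. The two rotamers differed only in which ring methylene sat beside O3, which pointed to energies close together, and the polarised, slightly acidic C7 favoured a contact with O3 at the start. Yet at the end O3 lay on the side of C5, where the amide hydrogen H4 could reach it if the side chain folded axial, and that modest hydrogen bond led the forecaster to commit to the end lying slightly below the start.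

OrbMol v2 imitates ωB97M-V in def2-TZVPD. C7 and C5 trade places: C7 is on the side of O3 in the form it leaves, C5 in the form it reaches. Gas-phase electronic energy is meant, measured from the starting form. The turn costs a climb of 15.5 kcal/mol to the saddle point. The barrier belongs to a single starting conformer. The guess for the barrier, 14.0 kcal/mol, came out 1.5 kcal/mol too low. Where does the step finish? The end lies 4.1 kcal/mol above the start. The guess for the end minus the start, -0.8 kcal/mol, ended up 4.9 kcal/mol too low. That leaves a barrier of 11.4 kcal/mol for the way back.

Now follow the shape along the path. C6-N9 is 1.37 Å in the form it leaves, 1.45 Å at the saddle and 1.37 Å in the form it reaches. For the axis at the saddle point the guess, 1.45 Å, equals what was computed. The angle sum at N9 goes from 359° in the form it leaves to about 330° in the transition structure and to 358° in the form it reaches. At the transition state C6-O3 measures 1.21 Å; it is 1.22 Å in the form it leaves and 1.22 Å in the form it reaches. At the saddle point C7 and C5 straddle the carbonyl plane and lean toward O3. At the saddle point the torsion O3-C6-N9-C5 comes to 60°; it is about 165° in the form it leaves and about 10° in the form it reaches. The torsion O3-C6-N9-C7 moves from about -5° in the form it leaves to -63° at the saddle and to about 175° in the form it reaches. C6-C1 turns as well on the way, and at the transition state the tilt about C6-C1, counted from flat, comes to about 0°; it is about 50° in the form it leaves and about 55° in the form it reaches. What becomes of the contact between the anilide hydrogen and the furan oxygen? In the form it leaves H4···O2 is 2.3 Å, at the transition state 5.9 Å, in the form it reaches 7.6 Å. Just one of the two paths over the top was followed.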